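Question: how do the two reactions drawn next compare, from what their bonds do to what the calculation finds for each?

`C[C:2](=O)[NH:6][N:10]=[CH2:13]` is the starting molecule of the first reaction. `C[C:12](=[CH2:8])[CH:9]1O[C:7]1(C)[CH3:5]` is the starting molecule of the second reaction. `C[C:2](=O)[N+:10](=[CH2:13])[NH-:6]` is where the first reaction ends, and `C[C:12]([CH3:8])=[CH:9]O[C:7](C)=[CH2:5]` is where the second reaction ends.

The first reaction begins with an open chain. One end of it is an acetyl group: a methyl group on the carbonyl carbon C2. C2 is bonded to N6, which carries one hydrogen, and N6 is bonded to N10. N10 is joined by a double bond to the methylene carbon C13. Hydrogens sit in three places on this chain: on the acetyl methyl group, on N6 and on C13.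

The second reaction begins with a molecule that has no nitrogen. Its centre is a three-membered ring of one oxygen and the two carbons C7 and C9. C9 carries one hydrogen and the carbon C12, which bears a methyl group and a double bond to the methylene carbon C8. C7 carries two methyl groups, and one of them is C5. H5 is one of the hydrogens on C5. Hydrogens sit on all the methyl groups, on C9 and on C8.

In the chain, C2-N10 forms and N6-C2 breaks. The acetyl group thereby passes from N6 to its neighbour N10, and the two nitrogens remain bonded to each other. At the end N10 is bonded to the acetyl group, to N6 and, through its double bond, to C13. N10 now bears a formal plus charge and N6 a formal minus charge, and N6 is bonded only to N10 and its one hydrogen. Those two formal charges are what the end of the drawing has that its start lacks. Every hydrogen stands on the atom where it stood at the start.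

In the ring compound, C7-C9 breaks, and the three-membered ring opens. The oxygen remains bonded to both C7 and C9, now as the link of an open chain. C5-H5 breaks and C8-H5 forms, so H5 passes from C5 to C8. C7-C5 rises to a double bond, C12-C9 rises to a double bond, and C8-C12 drops to a single bond. At the end the oxygen stands between two carbons that each carry a double bond, C9 to C12 and C7 to C5. C8 has become a methyl group and C5 a methylene end.

Read side by side, each starting molecule has a methylene end on a double bond and a methyl group on a carbon that bears oxygen. Each drawing also shows one atom changing partners: the acetyl carbon in one, a hydrogen in the other. They part elsewhere: one has two nitrogens and a carbonyl group, the other a three-membered ring, and only the end of the first reaction is drawn with formal charges.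

With an acetyl shift in the chain and a ring opening with a hydrogen shift in the ring compound, in the second reaction a hydrogen is among the atoms whose bonds form or break, in the first reaction none is; both start from one molecule and end as one; the two are paired because their electronic barriers lie within 5.0 kcal/mol, their heavy atoms within three, they share no molecule and are not of one class.

In the ring compound the path of H5 runs from C5 through C7, C9 and C12 to C8. At the transition state of the second reaction, the calculation has the reacting atoms in a ring of six atoms.

All barriers here stand at ωB97M-V/def2-TZVP on geometries from B3LYP-D3(BJ)/def2-SVP in the gas phase; each barrier is counted from the minimum at the reactant end of the path. A frequency calculation at B3LYP-D3(BJ)/def2-SVP gives the zero-point and thermal terms; the temperature is 298.15 K.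

The barrier of the first reaction, kind by kind, in kcal/mol: 63.0 (electronic energy), 61.0 (with zero-point energy), 60.6 (enthalpy), 61.8 (free energy, harmonic, 1 atm), 61.5 (free energy, low modes after Grimme, 1 M).

The barrier of the second reaction, kind by kind, in kcal/mol: 63.9 (electronic energy), 60.4 (with zero-point energy), 59.8 (enthalpy), 61.5 (free energy, harmonic, 1 atm), 61.1 (free energy, low modes after Grimme, 1 M).

A move of the standard state from 1 atm to 1 M changes neither free-energy barrier: one species goes in and one saddle point comes out in each reaction. The low modes' treatment after Grimme moves the first reaction's barrier by about -0.2 and the second's by about -0.4 kcal/mol in the last step, apart from the standard state.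

In electronic energy and in free energy (low modes after Grimme, 1 M) alike the two barriers lie within 1.0 kcal/mol of each other. Step by step, the first reaction's barrier less the second's changes by +1.5 with zero-point energy, by +0.2 on the way to enthalpy, by -0.5 on the way to free energy and by +0.1 kcal/mol in the last step: together +1.3 kcal/mol, from -0.9 kcal/mol in electronic energy to +0.4 kcal/mol in free energy (low modes after Grimme, 1 M); a plus raises the first reaction's barrier against the second's. No other step moves the gap as far as zero-point energy does; in 74 of every 100 pairs of this kind (a hydrogen at the changing bonds in one reaction alone; both from one molecule to one) chosen as this one is, computed alike, in which one step leads at all, the same step leads. Zero-point energy shifts the second reaction's barrier by -3.5 and the first reaction's by -2.0 kcal/mol; the lower of the two steps is the second reaction's.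

In the drawing of the second reaction, C5-H5 sits on the methyl carbon C5, which hangs from the ring atom C7. Counted off the drawings, the first reaction has six bonds to hydrogen at its start and the second twelve. Above 2,500 cm-1 the first reaction has six modes in the reactant and six at the saddle point, the second twelve and eleven; in both the first count equals the number of bonds to hydrogen atoms; C5-H5, the one bond to hydrogen that breaks in the second reaction, stands beside one such mode that is missing at its saddle point; the first reaction has no bond to hydrogen that breaks and keeps every such mode. The first reaction's zero-point step has -0.3 from the modes above 2,500 cm-1 and -1.7 kcal/mol from all other modes together, the second's -4.3 and +0.8 kcal/mol: the part of the modes above 2,500 cm-1 is the lower in the second reaction. The zero-point step is the lower where a hydrogen is among the atoms whose bonds form or break, as in 79 of 100 pairs of this kind; here every pair of the kind is counted, whichever step leads, and only the two zero-point steps are compared. Stretches of bonds to hydrogen make up the modes above 2,500 cm-1; the second reaction's saddle point has one such stretch fewer than the reactant, that of the bond to hydrogen that breaks, and that stretch's zero-point energy comes off the barrier; all other modes together close again 2.5 kcal/mol of the gap of 4.0 kcal/mol that the modes above 2,500 cm-1 put between the two zero-point steps.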